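The bonds to be made and broken can be read by their atom labels from the drawing: `CC(=O)[C:3]#[N+:9][O-:2].C[C:6]#[CH:7]>>CC(=O)[c:3]1[n:9][o:2][cH:7][c:6]1C`. The step drawn here, read from left to right, is a 1,3-dipolar cycloaddition of a nitrile oxide to an alkyne. Two bonds form, C3-C6 and O2-C7. No bond breaks outright in the drawing: C3-N9 goes from a triple bond to a double bond, and C6-C7 goes from a triple bond to a double bond. The nitrile oxide `CC(=O)[C:3]#[N+:9][O-:2]` has the chain C3, N9, O2, with a formal positive charge on N9 and a formal negative charge on O2, and C3 carries an acetyl group. The alkyne `[CH:7]#[C:6]C` is propyne: C6 carries a methyl group and C7 carries a hydrogen. The product `CC(=O)[c:3]1[n:9][o:2][cH:7][c:6]1C` is an isoxazole, a ring of five atoms running C3, N9, O2, C7, C6, and it is drawn with no formal charges. Every barrier is taken from the separated molecules; the geometries are those optimised in the gas phase, and a solvent model enters by single-point energies on them; the level is B3LYP-D3(BJ)/def2-SVP throughout, and the kind of energy is electronic. This step has a barrier of 9.4 kcal/mol in the gas phase and one of 10.9 kcal/mol in a conductor-like polarizable continuum model of toluene; the shift with the change of medium is +1.5 kcal/mol. Taking the 285 counted steps of the class together, the same change of medium shifts the barrier by +1.1 kcal/mol in the median, and by +0.6 kcal/mol to +1.6 kcal/mol in eight of ten; this step belongs to those counted and lies within that span. When a further step of the class is taken up, the barrier in the conductor-like model of toluene is estimated as the one in the gas phase plus 1.1 kcal/mol, the margin being 0.5 kcal/mol, the farthest that the span runs from its median; such a margin leaves the continuum model's own error aside. With this step's own numbers the rule reads 9.4 kcal/mol plus 1.1 kcal/mol, or 10.5 kcal/mol; the calculation in the conductor-like model of toluene gives 10.9 kcal/mol; the gap, 0.4 kcal/mol, lies inside the margin; without the 1.1 kcal/mol of the rule the gap is 1.5 kcal/mol.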